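`C[N+:9](C)([CH2-:2])[CH2:6][CH3:4]`

The bonds to track are H4-C2, H4-C4 and C6-N9, in this step as drawn: `C[N+:9](C)([CH2-:2])[CH2:6][CH3:4]>>C[N:9](C)[CH3:2].[CH2:6]=[CH2:4]`. As drawn, from left to right, this step is an alpha',beta elimination of a free ammonium ylide over five centres, the ylide carbon taking the beta hydrogen, giving an alkene and a tertiary amine. H4-C2 forms, H4-C4 and C6-N9 break, and C4-C6 rises to a double bond. Note for later: the reactant `[CH2-:2][N+:9](C)(C)[CH2:6][CH3:4]` is one molecule holding both formal charges. N9 carries the positive one, along with two methyl groups, the ethyl group through C6, and the methylene C2, which bears the negative one. H4 sits on C4, the terminal carbon of the ethyl group. The step gives two molecules. In `C[N:9](C)[CH3:2]` both formal charges are gone: N9 is a neutral amine nitrogen, and C2 is now a methyl carbon holding the former H4. The other is `[CH2:6]=[CH2:4]`, with C6 and C4 as its methylene ends. Counted from the reactant at its lowest located minimum: electronic energies, gas phase, geometries from B3LYP-D3(BJ)/def2-SVP throughout. At B3LYP/def2-SVP this step's barrier is 6.4 kcal/mol, at B3LYP-D3(BJ)/def2-SVP 6.7 kcal/mol: a move by +0.3 kcal/mol. Computed alike, 35 steps of its class show a median move of 0.0 kcal/mol; eight of ten of those steps lie between -0.2 kcal/mol and +0.6 kcal/mol: this step lies inside that span. At 0.0 kcal/mol the class's median move adds little, so the allowance matters most; for a next step of this class computed alike, add the class's median to its barrier at B3LYP/def2-SVP and allow 0.6 kcal/mol either way for the barrier at B3LYP-D3(BJ)/def2-SVP: it held in eight of ten or more of these steps. By themselves this step's two barriers differ by 0.3 kcal/mol; the median puts the sum at 6.4 kcal/mol, a distance of 0.3 kcal/mol: within the allowance. This step is itself among the 35 steps counted. With the geometries unchanged, a better level, ωB97M-V/def2-TZVP, gives this step a barrier of 16.6 kcal/mol.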